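The forecaster's first thought went to the chlorine-bearing ring carbon beside the ring nitrogen in `c1c2c(oc(CC)c2C(=O)c2c[c:4]([Cl:6])nc(c2)Cl)ccc1.[c:5]1([O-:2])ccccc1>>c1cc2c(cc1)c(c(o2)CC)C(=O)c1c[c:4]([O:2][c:5]2ccccc2)nc(c1)Cl.[Cl-:6]`. The drawing shows an attack by an anionic nucleophile at a halogen-bearing aromatic carbon. The forecaster reasoned that the ring nitrogen beside C4 could take up negative charge directly. The forecaster judged that the second chlorine should pull on the ring by induction. The forecaster argued that the ketone meta to C4 could help only by induction, so it expected no strong stabilisation of the adduct. The forecaster thought phenoxide a fairly weak nucleophile and chloride a good leaving group. The forecaster pictured a single displacement with one transition state and both bonds partly changed.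

On the height of the climb, the forecaster reasoned that the two partners should be held tightly together by electrostatic attraction. The anion would lose much of this hold at the transition state and would have to give up its spread-out charge. Those costs should keep the barrier from being tiny, and the forecaster judged that the ring nitrogen and the good leaving group should keep it in check.

The forecaster expected C4-Cl6 to stretch clearly but to stop short of cleavage. C4-O2 was expected to stay clearly longer than in the final ether. The forecaster argued that oxygen was a poorer donor than chloride was a leaving group, and it expected considerable bonding at O2 when chloride began to leave.

Behind both energies and geometries stands OrbMol v2, a neural network potential. Values are gas-phase electronic energy, measured from the two partners' complex. For this step the calculation arrives at a barrier that comes to 17.7 kcal/mol, and the blind forecast of 14.0 kcal/mol for the barrier was 3.7 kcal/mol too low. The step as drawn comes with a -15.8 kcal/mol reaction energy between the minima at either end, where the products remain together as one complex. Just one starting arrangement and conformer of the partners was followed.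

GFN2-xTB supplied the Wiberg bond orders and the charges. The saddle point carries a C4-O2 bond order of 0.44 in the transition structure and a C4-Cl6 bond order of 0.90. Beside them stands a C5-O2 bond order of 1.19.

Now the distances. The computed saddle point shows C4-O2 measuring 1.84 Å at the saddle, and the guess of 1.85 Å for C4-O2 ended up 0.01 Å too long. Then comes C4-O2 at 1.37 Å at the product end. On the chlorine side, the reactant has C4-Cl6 of length 1.75 Å at the start of the path. The saddle point has C4-Cl6 of length 1.78 Å at the transition state, and the forecast of 2.02 Å for C4-Cl6 lay 0.24 Å too long. The potential mimics ωB97M-V in def2-TZVPD. A correction fitted to DFT on steps of this kind lowered the energy of the saddle point by three tenths of a kcal/mol.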